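The bonds to be made and broken go by their atom labels in the reaction as drawn: `c1ccc([CH:4]=[N+:6]=[N-:3])cc1.C[C:9]#[C:8]C=O>>C[C:9]1=[C:8](C=O)[N:3]=[N:6][C@@H:4]1c1ccccc1`. The step drawn here, read from left to right, is a 1,3-dipolar cycloaddition of a diazo compound to an alkyne.

Two molecules stand on the left. One is phenyldiazomethane, `[N-:3]=[N+:6]=[CH:4]c1ccccc1`: C4 bears a phenyl ring and one hydrogen, and the chain runs on through N6, with the formal plus charge, to the end atom N3, with the formal minus charge. The other, `C[C:9]#[C:8]C=O`, is an aldehyde of four carbons: a triple bond joins C8 and C9, C8 bears the aldehyde group and C9 bears a methyl group. Two bonds are new on the product side, C4-C9 and N3-C8. No bond is drawn as breaking outright. C4-N6 drops to a single bond, and C9-C8 drops to a double bond. The product, `C[C:9]1=[C:8](C=O)[N:3]=[N:6][C@@H:4]1c1ccccc1`, is a single neutral molecule built on a ring of five atoms, three carbons and two nitrogens. Walking round it from C4, the atoms are C9, C8, N3 and N6, and N6 closes back onto C4. The aldehyde-bearing carbon is bonded to the nitrogen N3, and the methyl-bearing carbon to the phenyl-bearing carbon C4. The ring has a second double bond, between N3 and N6. C4 is the one ring atom with four single bonds, and it is drawn as a stereocentre.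

One set of geometries, optimised at B3LYP-D3(BJ)/def2-SVP, serves both levels; reaction energies are differences between the separate, relaxed molecules of the two sides; the comparison is of electronic energies in the gas phase. This step's reaction energy is -52.0 kcal/mol at B3LYP-D3(BJ)/def2-SVP and -55.7 kcal/mol at ωB97M-V/def2-TZVP: the reaction energy shifts by -3.7 kcal/mol. Among the 479 steps counted for this class, the median shift is -2.4 kcal/mol and eight of ten fall between -4.2 kcal/mol and -0.6 kcal/mol; among those counted, this step lies inside that span. On a further step of the class, the reaction energy at ωB97M-V/def2-TZVP is estimated as the one at B3LYP-D3(BJ)/def2-SVP less 2.4 kcal/mol, with a margin of 1.8 kcal/mol, as far as that span reaches from the median; such a margin covers the move from one level to the other and says nothing of the error left at the second. Worked on this step, -52.0 kcal/mol less 2.4 kcal/mol makes -54.4 kcal/mol; at ωB97M-V/def2-TZVP the calculation gives -55.7 kcal/mol; the two values lie 1.3 kcal/mol apart, inside the margin.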